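`Cl[C:7]#[N+:3][N-:8]c1ccccc1.COC(=O)OC[C:2]#[CH:4]>>COC(=O)OC[c:2]1[c:7](Cl)[n:3][n:8](-c2ccccc2)[cH:4]1`

`Cl[C:7]#[N+:3][N-:8]c1ccccc1.FC(F)(F)C[C:2]#[CH:4]>>FC(F)(F)C[c:2]1[c:7](Cl)[n:3][n:8](-c2ccccc2)[cH:4]1`

The pair shown is made of two reactions of a single class: from left to right as drawn, a 1,3-dipolar cycloaddition of a nitrile imine to an alkyne each time.

The single change between the two structures is one group on the alkyne partner: the methoxycarbonyloxy member carries a methoxycarbonyloxy group where the trifluoromethyl member carries a trifluoromethyl group. Each left-hand side holds two molecules. The nitrile imine is the same in both: chlorine on C7, the triple bond C7-N3, and a phenyl ring on N8, with a plus charge drawn on N3 and a minus charge on N8. The alkyne has the triple bond C2-C4, with a hydrogen on the end carbon C4 and a methylene carbon on C2. Each right-hand side holds one molecule, built on a five-membered ring of C2, C7, N3, N8 and C4, with no formal charges. That ring has two new bonds, C7-C2 and N8-C4. The triple bonds C7-N3 and C2-C4 are gone, and both atom pairs stay bonded as ring bonds. The changed group stands on the methylene carbon on both sides, joined through its carbon in the trifluoromethyl member and through an oxygen in the methoxycarbonyloxy member. The methylene carbon is bonded to C2, one end of the new bond C7-C2, so the group sits one atom away from C2.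

The four numbers rest on the structures optimised at B3LYP-D3(BJ)/def2-SVP, on which the harmonic frequencies are computed at the same level; a difference of 1.0 kcal/mol or less is too close to call; above that, the lower reaction energy is the more negative or less positive one; both reaction energies are defined alike: the difference between the separate, relaxed molecules of the two sides, with the left-hand side subtracted; what is compared throughout is the reaction energy at B3LYP-D3(BJ)/def2-SVP in the gas phase; the conditions behind a free energy are an ideal gas at 1 atm for each molecule, and 298.15 K; two molecules end as one in both reactions: translation and rotation are given up for vibration, a loss of entropy that the free energy counts and the electronic energy does not.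

In electronic energy the reaction energy of the methoxycarbonyloxy member is -118.2 kcal/mol and that of the trifluoromethyl member -115.8 kcal/mol, so that the methoxycarbonyloxy member lies 2.4 kcal/mol lower.

The methoxycarbonyloxy member's reaction energy in free energy amounts to -98.7 kcal/mol, the trifluoromethyl member's to -97.0 kcal/mol; the difference comes to 1.7 kcal/mol, and the lower value belongs to the methoxycarbonyloxy member.

Subtracting the methoxycarbonyloxy member's reaction energy from the trifluoromethyl member's gives the energy of a formal exchange: the trifluoromethyl member's reaction forwards, the methoxycarbonyloxy member's backwards.

From electronic energy to free energy, +19.5 kcal/mol is the shift of the methoxycarbonyloxy member's reaction energy and +18.8 kcal/mol that of the trifluoromethyl member's; the difference reads +2.4 kcal/mol in electronic energy and +1.7 kcal/mol in free energy and so changes by 0.7 kcal/mol.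

For 114 pairs from 136 reactions of the class, a pair's difference changes by a median of 0.4 kcal/mol, against 19.5 kcal/mol for a reaction energy alone, both as sizes; in eight pairs out of ten the change is 1.0 kcal/mol or less; 87 pairs can be ranked in electronic energy, and in free energy the ranking is unchanged in 83, reversed in 1 and lost, as too close, in 3; this pair was itself counted.

If the pair is a new one of this class, take the difference as it stands in electronic energy and use that value in free energy: eight pairs out of ten stay within 1.0 kcal/mol; the lower member stays the lower in 83 of 87 pairs that can be ranked; one reaction energy alone shifts by 19.5 kcal/mol in the median, at least double the 0.4 kcal/mol of a difference; the counts compare one setting with the other and give no verdict on the harmonic treatment.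

Carried over unchanged, this pair's difference would be off by 0.7 kcal/mol, within the 1.0 kcal/mol allowed; in electronic energy as in free energy, the lower reaction energy belongs to the methoxycarbonyloxy member.

How often such an estimate holds was counted on some computed cases of the class; for further cases it may hold less often.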